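`C[C:5](=[O:3])[N:9](C)[Si:8](C)(C)C1OCCO1>>C/[C:5]([O:3][Si:8](C)(C)C1OCCO1)=[N:9]\C`

`C[C:5](=[O:3])[N:9](C)[Si:8](C)(C)c1ccoc1>>C/[C:5]([O:3][Si:8](C)(C)c1ccoc1)=[N:9]\C`

The two reactions shown share their class: either one, taken from left to right as drawn, is a 1,3-shift of a silyl group from nitrogen to oxygen.

The single change between the two structures is the group on Si8. The 1,3-dioxolan-2-yl member carries a saturated five-membered ring of three carbons and two oxygens, joined to Si8 through the carbon between the two oxygens. The 3-furyl member carries a five-membered ring of four carbons and one oxygen, joined to Si8 through a carbon with one ring carbon between it and the ring oxygen. On the left-hand side of each reaction stands a silyl amide, with Si8 on N9 and O3 as the carbonyl oxygen on C5. On the right-hand side stands a silyl imidate, with Si8 on O3. The right-hand side has the Si8-O3 bond, and the Si8-N9 bond is gone. N9-C5 rises to a double bond, and C5-O3 drops to a single bond. The changed group sits on Si8 on both sides, directly on an atom whose bonds change. On the left-hand side Si8 links it to N9, on the right-hand side to O3. C5 lies one atom beyond those.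

The reaction energies compared are electronic ones, from the single level B3LYP-D3(BJ)/def2-SVP; structures are not part of the comparison: reactants and products are the gas-phase ones in both media; right-hand side less left-hand side, taken between the reactant and the product, each at its lowest located minimum: that is either member's reaction energy; a difference of 1.0 kcal/mol or less is too close to call; above that, the lower reaction energy is the more negative or less positive one.

The 1,3-dioxolan-2-yl member has a reaction energy of 5.9 kcal/mol in the gas phase, the 3-furyl member one of 4.6 kcal/mol, so that the 3-furyl member lies 1.3 kcal/mol lower.

In a conductor-like polarizable continuum model of toluene, 6.5 kcal/mol is computed as the reaction energy of the 1,3-dioxolan-2-yl member, 5.6 kcal/mol as that of the 3-furyl member, 0.9 kcal/mol from each other: no lower member is named.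

The difference, the 3-furyl member's reaction energy less the 1,3-dioxolan-2-yl member's, is what a formal exchange would cost or give: the 3-furyl member's reaction forwards together with the 1,3-dioxolan-2-yl member's backwards.

The 1,3-dioxolan-2-yl member's reaction energy shifts by +0.6 kcal/mol between the gas phase and the conductor-like model of toluene; the 3-furyl member's shifts by +1.0 kcal/mol: the difference goes from -1.3 kcal/mol to -0.9 kcal/mol, a change of 0.4 kcal/mol.

For 216 pairs from 160 reactions of the class, one reaction energy shifts by 1.1 kcal/mol and a pair's difference by 0.2 kcal/mol (median sizes); in eight pairs out of ten the difference changes by 0.3 kcal/mol at most; ranking is possible in the gas phase for 95 pairs: in the conductor-like model of toluene the ranking comes out the same in 88, opposite in none, too close to call in 7; that count includes this pair.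

If a further pair from the class is to be judged, take the difference in the conductor-like model of toluene to be its value in the gas phase: within 0.3 kcal/mol of that value eight times out of ten; the lower member stays the lower in 88 of 95 pairs that can be ranked; one reaction energy alone shifts by 1.1 kcal/mol in the median, at least double the 0.2 kcal/mol of a difference; the 0.3 kcal/mol reflects how the differences scatter, not how accurate the continuum model is.

For this pair the rule is off by 0.4 kcal/mol, a miss outside the 0.3 kcal/mol that covers eight pairs in ten; the 3-furyl member lies lower in the gas phase, while in the conductor-like model of toluene no lower member can be named.

How often such an estimate holds was counted on some computed cases of the class; for further cases it may hold less often.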